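`CC(C)(C)OC[C:5]#[CH:1].C[BH:2]C`

Three bonds to keep track of here: C1-B2 has to form, C5-H2 has to form, and B2-H2 has to break. That makes two new bonds and one lost, and H2 is the atom that changes partner. Written out with labels, the step is `CC(C)(C)OC[C:5]#[CH:1].C[BH:2]C>>CC(C)(C)OC/[CH:5]=[CH:1]/[B:2](C)C`. As drawn, from left to right, this step is a hydroboration of an alkyne by a free monomeric borane, boron and hydrogen adding to one side over four centres.

Reading the left side: the alkyne `[CH:1]#[C:5]COC(C)(C)C` has its triple bond between C1 and C5. C1 is the terminal carbon and carries its own hydrogen. C5 carries the methylene group, and that methylene leads through an oxygen to a tert-butyl group. The bonds around that oxygen are untouched in this step. The borane `C[BH:2]C` has two methyl groups and H2 on B2, three substituents in all. Reading the right side: `C[B:2](C)/[CH:1]=[CH:5]/COC(C)(C)C` has B2 on C1 and the former H2 on C5, and B2 keeps both methyl groups. C1 and C5 are joined by a double bond there. H2 starts on boron and ends on carbon, and B2 trades H2 for C1. The atoms to watch are C1, C5, B2 and H2.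

Ground rules for the numbers: unless the sentence names something else, read every energy as electronic energy at B3LYP-D3(BJ)/def2-SVP in the gas phase and every barrier as measured from the complex of the two partners. Also, the bond orders are of Wiberg's kind, in the IAO basis and the charges are IAO charges.

Where on the path does the transition state lie? The transition state comes at 30% of the stretch of the path in which the bonds change. Judged by how far the bond changes have come at the transition state, 28% on average (under 40% early, over 60% late), the transition state is early; the per cent of the stretch says where it lies on the way, which is another measure.

How high is the climb to that point? The calculation gives a barrier that comes to 4.6 kcal/mol in electronic energy above the complex of the two partners at B3LYP-D3(BJ)/def2-SVP in the gas phase, and right beside it stands a barrier that comes to 5.4 kcal/mol in electronic energy above the complex of the two partners at ωB97M-V/def2-TZVP//B3LYP-D3(BJ)/def2-SVP in the gas phase.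

Take C1-B2 at the transition state and set it beside the two bonds to H2. At the transition state, C5-H2 is less advanced than C1-B2. At the transition state, C1-B2 is further along than B2-H2.

Beyond the transition state, where do C5-H2 and B2-H2 stand? At 50% of the stretch of the path in which the bonds change, the electronic energy at B3LYP-D3(BJ)/def2-SVP in the gas phase is 8.2 kcal/mol below the complex of the two partners, with C1-B2 at 1.60 Å (bond order 0.87), C5-H2 at 1.20 Å (0.62), B2-H2 at 1.48 Å (0.27).

And where do C1-B2 and B2-H2 stand at the next point I keep? At 97% of that stretch the energy is -32.5 kcal/mol, with C1-B2 at 1.58 Å (bond order 0.98), C5-H2 at 1.11 Å (0.90), B2-H2 at 2.17 Å (0.03).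

The path goes on beyond the point at 97% of that stretch: the energy there is still 18.8 kcal/mol above the minimum at the product end of the path. The step closes with a reaction energy that comes to -51.3 kcal/mol in electronic energy between the minima at the two ends of the path at B3LYP-D3(BJ)/def2-SVP in the gas phase.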